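What the forecaster could see was the drawn structures, the bonds that change, the level, the medium and the question asked; what it could not see was any number from the calculation. The step as drawn is `c1ccc([NH2+:6][BH3-:4])cc1.O=[C:3]=[O:8]>>c1ccc([NH:6][BH2:4])cc1.O=[CH:3][OH:8]`. The step drawn here, read from left to right, is a transfer of two hydrogens from an amine borane to carbon dioxide. Partner A is `[BH3-:4][NH2+:6]c1ccccc1`, which bears H4, B4, H6 and N6, and partner B is `O=[C:3]=[O:8]`, which bears C3 and O8. In partner A, N6 carries the phenyl ring, H6 and B4, while B4 carries H4 and two further hydrogens. The drawing puts a formal positive charge on N6 and a formal negative charge on B4. In partner B, C3 is double-bonded to O8 and to a second oxygen. On the right of the arrow, the former H4 sits on C3 and the former H6 sits on O8, and B4 and N6 remain bonded in a neutral molecule. Two bonds form, H6-O8 and H4-C3, and two bonds break, H6-N6 and B4-H4.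

The forecaster pictured one cyclic transition state for both transfers. It reasoned that carbon dioxide would be a poor hydride acceptor because it would have to bend and lose its linear stabilization. It also reasoned that two molecules joining in one transition state would pay an entropic penalty in the free energy. The forecaster concluded that both costs would weigh on the barrier. It thought that the hydride would lead and that the proton would lag. It expected H6-N6 to be stretched modestly at the transition state, with H6-O8 still long. The forecaster concluded that the transition state would sit centrally between reactants and products.

The calculation locates a saddle point with a single imaginary frequency of 1059i cm-1. The path has a single stage. The path takes the nitrogen end of H6 from an H6-N6 distance of 1.02 Å at the reactant end of the path to an H6-N6 distance of 1.23 Å at the transition state. The forecast of 1.18 Å for H6-N6 was 0.05 Å too short, which counts as a hit. The oxygen end of the same hydrogen closes with an H6-O8 distance of 0.97 Å at the product end of the path, and the saddle point has an H6-O8 distance of 1.27 Å at the transition state. For this oxygen contact, the forecast of 1.40 Å for H6-O8 was 0.13 Å too long. The boron end of H4 goes from a B4-H4 distance of 1.22 Å at the reactant end of the path to a B4-H4 distance of 1.47 Å at the transition state. The carbon end shows an H4-C3 distance of 1.27 Å and an H4-C3 distance of 1.12 Å at the product end of the path.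

Which atoms move in the imaginary mode? H6-O8 makes up 44% of the stretching of the four forming and breaking bonds in the imaginary mode, and H6-N6 makes up 42% of the stretching of the four forming and breaking bonds in the imaginary mode. At the other hydrogen, H4-C3 makes up 8% of the stretching of the four forming and breaking bonds in the imaginary mode, and B4-H4 makes up 6% of the stretching of the four forming and breaking bonds in the imaginary mode.

How far have the bonds come at the saddle point? Bond orders are Wiberg bond orders in the IAO basis and charges are IAO charges, at B3LYP-D3(BJ)/def2-SVP. The structure carries a bond order of 0.48 for H6-N6 at the transition state and a bond order of 0.38 for H6-O8. The bond order of B4-H4 at the transition state, 0.38, is smaller than that of H6-N6, 0.48, and the bond order of H4-C3 at the transition state, 0.54, is larger than that of H6-O8, 0.38. Two further bonds appear in the computed orders, with a bond order of 1.41 for C3-O8 at the transition state and a bond order of 0.92 for B4-N6. Partner A has given up 0.33 e of charge at the transition state, and partner B has taken up 0.33 e of charge at the transition state. H6-N6 has made 45% of its change in bond order at the transition state, and H6-O8 has made 45% of its change in bond order. Along the path H6-N6 and H6-O8 change together. For the other hydrogen, B4-H4 has made 61% of its change in bond order at the transition state, and H4-C3 has made 61% of its change in bond order. H4-C3 is further along than H6-N6 at the transition state. On average the four forming and breaking bonds stand at 53% of their change in bond order at the transition state. The blind forecast that the transition state would be central holds: the saddle point is central.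

The energies remain. Unless something else is named, an energy here is a free energy (low modes after Grimme, 1 M) at ωB97M-V/def2-TZVP on geometries from B3LYP-D3(BJ)/def2-SVP in the gas phase, and a barrier is counted from the separated molecules. The next question is what each partner pays to take up its shape at the transition state. The electronic distortion energy of partner A at B3LYP-D3(BJ)/def2-SVP in the gas phase, 37.0 kcal/mol, and that of partner B, 37.1 kcal/mol, are about the same. The 37.0 kcal/mol of electronic energy to distort partner A, the 37.1 kcal/mol of electronic energy to distort partner B and the electronic interaction energy of -60.3 kcal/mol between them add up to the barrier of 13.8 kcal/mol in electronic energy above the separated molecules at B3LYP-D3(BJ)/def2-SVP in the gas phase. Between the two sides of the reaction stands a -5.1 kcal/mol reaction energy in free energy (low modes after Grimme, 1 M) between the separate, relaxed molecules of the two sides at ωB97M-V/def2-TZVP//B3LYP-D3(BJ)/def2-SVP in the gas phase. The climb to the transition state comes out as a 28.7 kcal/mol barrier in free energy (low modes after Grimme, 1 M) above the separated molecules at ωB97M-V/def2-TZVP//B3LYP-D3(BJ)/def2-SVP in the gas phase. The blind forecast of 37.0 kcal/mol for the barrier in free energy (low modes after Grimme, 1 M) above the separated molecules at ωB97M-V/def2-TZVP//B3LYP-D3(BJ)/def2-SVP in the gas phase was 8.3 kcal/mol too high.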